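Take the bonds to be made and broken in `c1ccc([C:3]#[N+:8][S-:7])cc1.CO[C:9]#[CH:4]>>CO[c:9]1[s:7][n:8][c:3](-c2ccccc2)[cH:4]1`: C3-C4 forms, S7-C9 forms, and no bond breaks outright. The rest is bookkeeping on the two triple bonds. C3-N8 is drawn triple on the left, with a phenyl group on C3, and on the right it is a bond of the ring, double in one way of drawing it. C4-C9 is also drawn triple on the left, with a hydrogen on C4 and a methoxy group on C9, and on the right it is a ring bond too, double in that same drawing.

Now look at the partners as a chemist sketching the ring. The nitrile sulfide is a chain of three atoms, C3, N8 and S7, hanging off the phenyl ring. As drawn, N8 carries the positive formal charge and S7 the negative one. The alkyne brings two carbons, C4 and C9. Each end of the chain takes one of them: C3 joins C4, and S7 joins C9.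

Count neighbours to keep the atoms straight. C3 begins with two, the phenyl carbon and N8, and ends with three by adding C4. C4 begins with two, its hydrogen and C9, and ends with three by adding C3. C9 begins with two, the methoxy oxygen and C4, and ends with three by adding S7. S7 begins with one, N8, and ends with two.

The product ring runs S7, N8, C3, C4, C9, which makes five atoms, and that ring is an isothiazole. The phenyl group stays on C3 and the methoxy group stays on C9, so both stand on the carbons flanking C4. Every atom of both partners is still there on the right, so this is a plain addition.

What does it cost to bring these two partners to that ring?

No structure was relaxed in a solvent: each number there rests on single points at the gas-phase geometries and is set against the gas phase; energies are electronic, at B3LYP-D3(BJ)/def2-SVP, the barrier counted from the complex of the two partners; 0.5 kcal/mol or less counts as about the same. For this step the calculation gives a barrier of 15.9 kcal/mol in the gas phase. In the conductor-like model acetonitrile raises the barrier by 0.2 kcal/mol and toluene raises it by 0.1 kcal/mol: both count as about the same as in the gas phase. In SMD acetonitrile lowers the barrier by 0.1 kcal/mol and toluene leaves it unchanged to the tenth of a kcal/mol: both count as about the same as in the gas phase. For each solvent the two continuum models, the conductor-like one and SMD, give barriers within 0.5 kcal/mol of each other. The charges are IAO charges. The labelled atoms are C3, N8 and S7 of the nitrile sulfide and C4 and C9 of the alkyne; at them C3-C4 and S7-C9 form, and C3-N8 and C4-C9 are drawn triple on the left and as ring bonds on the right. The labelled atoms bear about as much charge, whatever its sign, at the transition state as at the reactant end of the path. Of every 100 steps computed alike whose labelled atoms bear about as much charge, signs aside, at the transition state, acetonitrile in the conductor-like model lowers the barrier in 51, leaves it about the same in 33 and raises it in 16: this step is one of the 33 with about the same barrier; in SMD acetonitrile leaves this step's barrier about the same.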